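I start with the drawing. The reactant is `CCCNCCO`, with labels `CC[CH2:8][NH:6][CH2:4][CH2:7]O`. It is one chain. N6 sits in the middle. On one side N6 carries C8, which bears H8 and an ethyl group. On the other side N6 carries C4, and C4 is joined to C7, the carbon that holds the oxygen.

Now the products. One is `CO`, with labels `O[CH3:7]`. The other is `[CH2-]/[NH+]=C\CC`, with labels `CC/[CH:8]=[NH+:6]\[CH2-:4]`. I compare atom by atom. C7 leaves with its oxygen, so C7-C4 breaks. C7 needs a new partner, and it gets H8, so C7-H8 forms. H8 came from C8, so C8-H8 breaks. Two bonds break and one forms. C8-N6 rises to a double bond in the drawing. N6 is drawn with a positive formal charge and C4 with a negative one.

I trace the loop: H8, C8, N6, C4, C7, and back to H8. The reacting atoms form a ring of five atoms at the transition state.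

How high is the barrier? I have nothing computed for this case yet, so I look for relatives. What makes them relatives, and how many were counted?

The class is defined by the bonds that form, break and change their bond order (C7-H8 forms, C7-C4 and C8-H8 break, and C4-N6 and C8-N6 change their bond order), by one reactant molecule and by the RGD1 data set, computed anew at B3LYP-D3(BJ)/def2-SVP; nothing else is shared by rule. The numbers of the class are counted over 43 of the reactions of this class from the RGD1 data set that we have computed anew, each with a path of our own that joins its two ends.

Before I take an energy I fix the convention: unless something else is named, an energy here is an electronic energy at ωB97M-V/def2-TZVP on geometries from B3LYP-D3(BJ)/def2-SVP in the gas phase, and a barrier is counted from the minimum at the reactant end of the path.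

The anchor comes next. The counted reactions give a median barrier of the class of 83.9 kcal/mol in electronic energy above the minimum at the reactant end of the path. They also give a median reaction energy of the class of 50.2 kcal/mol in electronic energy.

What does that say for my molecule? Here the class card's estimate of 83.9 kcal/mol for the barrier in electronic energy above the minimum at the reactant end of the path at ωB97M-V/def2-TZVP//B3LYP-D3(BJ)/def2-SVP in the gas phase, made without this reaction, came out 3.5 kcal/mol too low. How good is this way of estimating over the counted set? The test yields a mean absolute error of 5.2 kcal/mol for the card's own estimate of the barrier in electronic energy (the median of the other members), each member left out in turn.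

Now the case itself. For this reaction the calculation finds an 87.4 kcal/mol barrier in electronic energy above the minimum at the reactant end of the path at ωB97M-V/def2-TZVP//B3LYP-D3(BJ)/def2-SVP in the gas phase. From end to end the path has a reaction energy of 46.5 kcal/mol in electronic energy between the minima at the two ends of the path at ωB97M-V/def2-TZVP//B3LYP-D3(BJ)/def2-SVP in the gas phase.

The lengths remain. I take the hydrogen's old bond. The class has a 10th-percentile C8-H8 length of 1.31 Å at the transition states of the class, a median C8-H8 length of 1.36 Å and a 90th-percentile C8-H8 length of 1.51 Å. For my case, the class card's estimate of 1.36 Å for C8-H8 at the transition state, made without this reaction, came out 0.02 Å too long. For the carbon-carbon bond, the class card's estimate of 2.60 Å for C7-C4 at the transition state, made without this reaction, came out 0.01 Å too short. For the hydrogen's new bond, the class card's estimate of 1.47 Å for C7-H8 at the transition state, made without this reaction, came out 0.02 Å too short.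

The optimised saddle point has lengths of 1.49 Å for C7-H8 and 2.61 Å for C7-C4 and 1.34 Å for C8-H8 at the transition state.

How far has the carbon-carbon bond come, set against the hydrogen's old bond? I need a measure for that: the bond orders are of Wiberg's kind, in the IAO basis, at B3LYP-D3(BJ)/def2-SVP. By that measure, at the transition state, C7-C4 is further along than C8-H8. Where on the path does the saddle point lie? Along the path, the transition state is central.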